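`C[C@@H:8]1[CH2:3][C:5](CC#N)=[N:6]1>>C/[CH:8]=[N:6]/[C:5](CC#N)=[CH2:3]`

`C[C@H:8]1[CH2:3][C:5](c2ccc([N+](=O)[O-])cc2)=[N:6]1>>C/[CH:8]=[N:6]/[C:5](c1ccc([N+](=O)[O-])cc1)=[CH2:3]`

The pair shown is made of two reactions of a single class: from left to right as drawn, a four-electron ring opening of a 1-azetine each time.

From one member to the other, one group changes: the group on C5 is cyanomethyl in the cyanomethyl member and 4-nitrophenyl in the 4-nitrophenyl member. On the left-hand side of each reaction stands a four-membered ring of C3, C5, N6 and C8, with a double bond between C5 and N6 and a methyl group on C8. On the right-hand side of each stands an open chain, with C8 joined to N6, N6 to C5 and C5 to C3, and C3 is a methylene end. Both reactions change the same bonds. C3-C8 breaks, so the ring is gone on the right-hand side. N6-C8 rises to a double bond. C3-C5 rises to a double bond. C5-N6 drops to a single bond. On both sides the changed group sits directly on C5, one of the atoms whose bonds change. The cyano group is bonded to the methylene carbon attached to C5, and the nitro group stands para to the ring carbon attached to C5.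

Lower means more negative or less positive, and a lower member is named only where the two differ by more than 1.0 kcal/mol; structures are not part of the comparison: reactants and products are the gas-phase ones in both media; a reaction energy is, for both members, the difference between the reactant and the product, each at its lowest located minimum, left-hand side subtracted from right-hand side; the level B3LYP-D3(BJ)/def2-SVP and electronic energy are common to the four reaction energies. The cyanomethyl member has a reaction energy of -7.5 kcal/mol in the gas phase, the 4-nitrophenyl member one of -5.4 kcal/mol, so that the cyanomethyl member lies 2.1 kcal/mol lower. The reaction energies in a conductor-like polarizable continuum model of toluene are -7.0 kcal/mol (the cyanomethyl member) and -5.2 kcal/mol (the 4-nitrophenyl member): a difference of 1.8 kcal/mol, and the cyanomethyl member lies lower. On paper, the 4-nitrophenyl member's reaction forwards and the cyanomethyl member's backwards add up to an exchange, whose energy is the 4-nitrophenyl member's reaction energy less the cyanomethyl member's. The shifts from the gas phase to the conductor-like model of toluene are +0.5 kcal/mol (the cyanomethyl member) and +0.2 kcal/mol (the 4-nitrophenyl member); that takes the difference from +2.1 kcal/mol to +1.8 kcal/mol: a change of 0.3 kcal/mol. From 264 reactions of this class 313 pairs were formed and counted: the median sizes are 0.5 kcal/mol for the shift of a reaction energy and 0.2 kcal/mol for the change of a difference; in eight pairs out of ten the change stays at 0.5 kcal/mol or less; a lower member can be named in the gas phase in 232 pairs: in the conductor-like model of toluene the same member is lower in 225, the other in none, and the call is too close in 7; that count includes this pair. On a further pair from this class, carry the difference in the gas phase over unchanged; eight times out of ten the difference in the conductor-like model of toluene lies within 0.5 kcal/mol of that; the lower member stays the lower in 225 of 232 pairs that can be ranked; the 0.2 kcal/mol of a difference compares with 0.5 kcal/mol for a reaction energy on its own: at least double; the 0.5 kcal/mol reflects how the differences scatter, not how accurate the continuum model is. Carried over unchanged, this pair's difference would be off by 0.3 kcal/mol, within the 0.5 kcal/mol allowed; in the gas phase as in the conductor-like model of toluene, the lower reaction energy belongs to the cyanomethyl member.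

How often such an estimate holds was counted on some computed cases of the class; for further cases it may hold less often.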